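A: The bonds to name in `COC[C@@]1(C)C[C@:3]2(C)[N:6]=[CH:2][C@H:1]1[N:8]=[N:9]2>>COC[C@@]1(C)C[C:3](C)=[N:6][CH:2]=[CH:1]1.[N:8]#[N:9]` are C3-N9 and N8-C1: both break, and none forms.

B: Where do C3 and C1 stand in the reactant?

A: They are the two bridgeheads of a bicyclic skeleton. Three bridges of two atoms each join them: one is N8 and N9, another is C2 and N6, and the third is a methylene carbon bonded to C3 and a quaternary carbon bonded to C1.

B: What does each of those atoms carry?

A: C3 bears a methyl group, and C1 and C2 each bear one hydrogen. The quaternary carbon bears a methyl group and a methoxymethyl group.

B: With both bonds to nitrogen gone, what is left of the skeleton?

A: N8 and N9 leave as dinitrogen. The two other bridges remain as one ring of six atoms: C1, C2, N6, C3, the methylene carbon and the quaternary carbon.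

B: The reactant has its carbon-nitrogen double bond between C2 and N6. Where is that bond in the product?

A: C2-N6 drops to a single bond. C3-N6 rises to a double bond, and C1-C2 rises to a double bond. In the departing pair, N9-N8 rises to a triple bond.

B: And the substituted side of the ring?

A: No bond changes at the methylene carbon or the quaternary carbon. The quaternary carbon stays a stereocentre, while C1 and C3 are stereocentres in the reactant alone.

B: How high is the barrier to this step?

A: No structure was relaxed in a solvent: each number there rests on single points at the gas-phase geometries and is set against the gas phase; energies are electronic, at B3LYP-D3(BJ)/def2-SVP, the barrier counted from the minimum at the reactant end of the path; 0.5 kcal/mol or less counts as about the same. The calculation gives this step a barrier of 7.7 kcal/mol in the gas phase.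

B: With the conductor-like model, acetonitrile raises the barrier by 1.7 kcal/mol; toluene raises it by 1.0 kcal/mol.

A: With SMD, acetonitrile raises the barrier by 2.1 kcal/mol; toluene raises it by 1.0 kcal/mol.

B: For each solvent the two continuum models, the conductor-like one and SMD, give barriers within 0.5 kcal/mol of each other.

A: The charges are IAO charges. The labelled atoms are the bridgehead carbons C1 and C3, the ring carbon C2, the ring nitrogen N6 and the bridge nitrogens N8 and N9, and at them C3-N9 and N8-C1 break, C3-N6 rises to a double bond, C1-C2 rises to a double bond, C2-N6 drops to a single bond and N9-N8 rises to a triple bond.

B: At the transition state the labelled atoms bear about as much charge, signs aside, as at the reactant end of the path. Take 100 steps computed alike whose labelled atoms bear about as much charge, signs aside, at the transition state: acetonitrile in the conductor-like model lowers the barrier in 54 of them, leaves it about the same in 33 and raises it in 13; this step is among the 13 with the higher barrier; in SMD acetonitrile raises this step's barrier.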